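In `COC(=O)C[C@H:7](C)[C:6](=O)[N:4]=[N+:5]=[N-:1]>>COC(=O)C[C@H:7](C)[N:4]=[C:6]=O.[N:5]#[N:1]`, the carbonyl carbon C6 of the reactant bears a doubly bonded oxygen and the azide chain, which it holds through N4. Next to C6 stands C7, a stereocentre that carries a hydrogen, a methyl group and a methylene group; that methylene group is bonded to the carbonyl carbon of a methyl ester, which stands unchanged on both sides of the arrow. The azide chain runs N4, N5, N1, with double bonds drawn along it, a positive formal charge on N5 and a negative formal charge on N1. The step drawn here, read from left to right, is a Curtius rearrangement. The reactant is an open-chain acyl azide, and no ring is drawn on either side. One bond forms and two break. C7-C6 breaks, so C7 parts from the carbonyl carbon, and C7-N4 forms, so C7 takes N4 as its new neighbour. N4-N5 breaks, which divides the azide chain into N4 on one side and the pair N5 and N1 on the other. C6-N4, drawn single in the reactant, rises to a double bond. The organic product is an isocyanate, in which N4 bears C7 and C6 bears two double bonds, one to N4 and one to its oxygen. The second product is dinitrogen, with a triple bond between N5 and N1 and no formal charge on either atom. At C7 the hydrogen, the methyl group and the methylene group remain, and the stereocentre is drawn with N4 in the place that C6 held. Geometries from B3LYP-D3(BJ)/def2-SVP; on them electronic energies in the gas phase, barriers from the reactant at its lowest located minimum. 36.1 kcal/mol at B3LYP-D3(BJ)/def2-SVP, 27.8 kcal/mol at ωB97M-V/def2-TZVP: this step's barrier moves by -8.3 kcal/mol between the two. In its class, 203 steps computed alike, the same change comes to -8.0 kcal/mol in the median and to between -9.1 kcal/mol and -7.2 kcal/mol in eight of ten: this step lies inside that span. A next step of this class computed alike: its barrier at B3LYP-D3(BJ)/def2-SVP plus the class's median, give or take 1.1 kcal/mol, is what to expect at ωB97M-V/def2-TZVP: it held in eight of ten or more of these steps. On this step itself 36.1 kcal/mol with the median added gives 28.1 kcal/mol, 0.3 kcal/mol from the 27.8 kcal/mol at ωB97M-V/def2-TZVP: within that allowance.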